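How does this step run, bond by bond: `CC[C:9]#[C:6][CH2:3][B:7](OC)OC.FC[CH:8]=[O:1]>>CC[C:9](=[C:6]=[CH2:3])[C@@H:8](CF)[O:1][B:7](OC)OC`?

Start with the bonds that have to be made and broken. C9-C8 and B7-O1 are new bonds, and C3-B7 breaks. Alongside them, O1-C8 drops to a single bond, C9-C6 drops to a double bond, and C6-C3 rises to a double bond. As drawn, from left to right, this step is a propargylboration of an aldehyde, in which the far end of the triple bond takes the carbonyl carbon over a ring of six. Partner A is `CC[C:9]#[C:6][CH2:3][B:7](OC)OC`, which bears C3, C6, B7 and C9, and partner B is `[O:1]=[CH:8]CF`, which bears O1 and C8.

Now look at what sits on the reacting atoms. In partner A, C9 carries an ethyl group, and C3 is a methylene end holding the boron, which bears two methoxy groups. In partner B, C8 carries a hydrogen and a fluoromethyl group.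

That leaves several questions open. Does an intermediate sit on the way from one side to the other? How long are the reacting bonds at the top of the climb? Which partner gives electrons, and what does the climb cost?

Take the intermediate question to begin with: the path runs in one stage. At the saddle point the reacting atoms form a ring of six atoms, running C9, C8, O1, B7, C3, C6. The optimised structure has C9-C8 at 2.25 Å and B7-O1 at 1.58 Å and C3-B7 at 1.73 Å at the transition state. Beside these stand C3-B7 at 1.60 Å at the reactant end of the path, C9-C8 at 1.53 Å at the product end of the path and B7-O1 at 1.37 Å.

To follow the change in bonding, note that by bond order is meant the Wiberg bond order in the IAO basis, by charge the IAO charge, at B3LYP-D3(BJ)/def2-SVP. How far has each bond come? B7-O1 has made 60% of its change in bond order at the transition state, and C9-C8 has made 28% of its change in bond order. C3-B7 has made 26% of its change in bond order. Along the path C3-B7 lags behind B7-O1. And what of the chain from C9 to C3, and of the carbonyl bond O1-C8? The saddle point has a C6-C3 bond order of 1.23 at the transition state, a C9-C6 bond order of 2.42 and an O1-C8 bond order of 1.43.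

Where between reactant and product does this structure lie? On average the three forming and breaking bonds stand at 38% of their change in bond order, and the transition state is early.

Which partner gives electrons? Partner B has given up 0.06 e of charge at the transition state, and partner A has taken up 0.06 e of charge at the transition state.

What does it cost to bend each partner into shape, and how high is the step? Energies are given in electronic energy at ωB97M-V/def2-TZVP//B3LYP-D3(BJ)/def2-SVP in the gas phase and a barrier is counted from the separated molecules, unless something else is named. For the bending, the electronic distortion energy of partner B at B3LYP-D3(BJ)/def2-SVP in the gas phase, 9.9 kcal/mol, is smaller than that of partner A, 37.3 kcal/mol. Set beside these stands an electronic interaction energy of -48.1 kcal/mol between the two distorted partners at the transition state at B3LYP-D3(BJ)/def2-SVP in the gas phase. For the height of the step, level after level on the same structures (the saddle point and the minima on both sides, from B3LYP-D3(BJ)/def2-SVP), the barrier in electronic energy above the separated molecules in the gas phase reads 3.8 kcal/mol at M06-2X/6-311+G(d,p), 3.3 kcal/mol at ωB97X-D/def2-SVP and 5.5 kcal/mol at ωB97M-V/def2-TZVP.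

Where does the step end? The calculation gives a -45.0 kcal/mol reaction energy between the separate, relaxed molecules of the two sides, in electronic energy at ωB97M-V/def2-TZVP//B3LYP-D3(BJ)/def2-SVP in the gas phase.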